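The reaction as drawn, `Fc1ccc([C@@H:7]2[CH2:5][CH:6]=[N:8]2)cc1>>Fc1ccc(/[CH:7]=[N:8]/[CH:6]=[CH2:5])cc1`, places a para-fluorophenyl group on C7, which also bears one hydrogen and is the stereocentre of the reactant. On one side of C7 stands the methylene carbon C5, on the other the nitrogen N8, and C6 links the two, bonded to C5 by a single bond and to N8 by a double bond. The reactant thus holds a four-membered ring of three carbons and one nitrogen. The aryl ring and its fluorine, which stands para to the point of attachment, hold no bond that changes. Reactant and product are isomers, and each carbon keeps its hydrogens: two on C5, one on C6, one on C7. What differs is the connectivity of the skeleton. In the product the atoms stand in an open chain, C7, N8, C6, C5, with the aryl ring on C7 at one end and a methylene group at the other, so C5-C7 breaks. No bond forms anywhere in the step. N8 stays bonded to C7 and to C6 on both sides of the arrow, and C6 stays bonded to C5, so the three remaining changes are changes of order as drawn. C5-C6 rises to a double bond, N8-C7 rises to a double bond and C6-N8 drops to a single bond. C5 and C6 thus make up a vinyl group on N8, while C7, doubly bonded to N8, has ceased to be a stereocentre. Read from the aryl ring to C5, the product is an unbroken run of alternating single and double bonds. How high does the saddle point between these two structures lie?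

No structure was relaxed in a solvent: each number there rests on single points at the gas-phase geometries and is set against the gas phase; energies are electronic, at B3LYP-D3(BJ)/def2-SVP, the barrier counted from the minimum at the reactant end of the path; 0.5 kcal/mol or less counts as about the same. For the opening of the ring the calculation finds a barrier of 25.5 kcal/mol in the gas phase. With the conductor-like model, acetonitrile raises the barrier by 0.5 kcal/mol; toluene raises it by 0.3 kcal/mol: both count as about the same as in the gas phase. With SMD, acetonitrile raises the barrier by 1.4 kcal/mol; toluene raises it by 1.0 kcal/mol. For acetonitrile SMD leaves the barrier 0.9 kcal/mol above the conductor-like model's, the larger of the two gaps between the models. By charge is meant the IAO charge. The labelled atoms are the ring carbon C7 with its para-fluorophenyl group, the methylene carbon C5, the imine carbon C6 and the nitrogen N8; at them C5-C7 breaks, C5-C6 rises to a double bond, N8-C7 rises to a double bond and C6-N8 drops to a single bond. Signs aside, the labelled atoms bear about as much charge at the transition state as at the reactant end of the path. In every 100 steps computed alike whose labelled atoms bear about as much charge, signs aside, at the transition state, acetonitrile in the conductor-like model lowers the barrier in 51, raises it in 16 and leaves it about the same in 33: this step belongs to the 33 with about the same barrier; in SMD acetonitrile raises this step's barrier.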